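Notes to self on the carboxylation step `C[C:2](=[CH2:7])[NH:4]O.O=[C:5]=[O:8]>>C/[C:2]([CH2:7][C:5](=O)[OH:8])=[N:4]\O`. Start with what is drawn. In `C[C:2](=[CH2:7])[NH:4]O` the carbon C2 carries a methyl group, the terminal methylene C7 through a double bond, and the nitrogen N4. N4 in turn bears a hydroxyl group and the hydrogen H4. The partner `O=[C:5]=[O:8]` is carbon dioxide, with C5 in the middle and O8 as one of its two oxygens. In the product `C/[C:2]([CH2:7][C:5](=O)[OH:8])=[N:4]\O` C7 is a methylene group between C2 and a carboxylic acid group, and the former H4 sits on O8.

Bookkeeping of the bonds. C7-C5 forms and O8-H4 forms. N4-H4 breaks. C7-C2 drops to a single bond, C2-N4 rises to a double bond, and C5-O8 drops to a single bond. The reacting atoms H4, N4, C2, C7, C5 and O8 form a ring of six atoms at the transition state.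

What would one expect from the structures alone? The forecaster reasoned that the nitrogen makes C7 nucleophilic, and it reasoned that the hydroxyl group on N4 tempers this push. The forecaster thought carbon dioxide a poor electrophile because it must leave its linear shape. The stable oxime product was expected to help. Making a carbon-carbon bond and moving a proton in one event should then cost a good deal of energy, the forecaster judged. On the sequence, the forecaster argued that C7-C5 should go first, so that negative charge would build on O8 and O8 would then pull H4 off N4. The forecaster pictured a transition state with C7-C5 partly made and N4-H4 only starting to stretch, and it concluded that this would be a central transition state. The forecaster inferred that everything would pass through one saddle with no intermediate, so the path should run in one stage.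

Now the calculation. Conventions for everything below: the level is B3LYP-D3(BJ)/def2-SVP in the gas phase and the energies are given in electronic energy, unless something else is named; a barrier is counted from the complex of the two partners; the bond orders are of Wiberg's kind, in the IAO basis.

Walk the path from the reactant end. The thing to look at at the midpoint of the stretch is how C7-C5 stands against the two bonds to H4: 50% into the stretch of the path in which the bonds change, the electronic energy at B3LYP-D3(BJ)/def2-SVP in the gas phase stands at 17.9 kcal/mol above the complex of the two partners; C7-C5 is 1.95 Å long (bond order 0.42), O8-H4 is 1.76 Å long (0.09), N4-H4 is 1.04 Å long (0.79).

Where is the top? The transition state comes at 61% of the stretch of the path in which the bonds change. The climb comes out as an 18.5 kcal/mol barrier in electronic energy above the complex of the two partners at B3LYP-D3(BJ)/def2-SVP in the gas phase. Single points on the same geometries give a 23.3 kcal/mol barrier in electronic energy above the complex of the two partners at ωB97M-V/def2-TZVP//B3LYP-D3(BJ)/def2-SVP in the gas phase. On the height, the blind forecast of 28.0 kcal/mol for the barrier in electronic energy above the complex of the two partners at B3LYP-D3(BJ)/def2-SVP in the gas phase was 9.5 kcal/mol too high.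

Past the top, keep an eye on H4 between N4 and O8: 74% into the stretch of the path in which the bonds change, the electronic energy at B3LYP-D3(BJ)/def2-SVP in the gas phase stands at 17.5 kcal/mol above the complex of the two partners; C7-C5 is 1.71 Å long (bond order 0.71), O8-H4 is 1.51 Å long (0.23), N4-H4 is 1.12 Å long (0.65).

Do the two bonds to H4 move as a pair? Along the path N4-H4 and O8-H4 change together. The sequence against the carbon-carbon bond: the blind forecast that C7-C5 would change before N4-H4 along the path holds: along the path N4-H4 lags behind C7-C5. The forecast that the path would run in one stage holds: the path runs in one stage. As for the place of the saddle point, the forecast that the transition state would be central does not hold: judged by how far the bond changes have come, the transition state is early.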